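Bonds first, reading `CC[C:9](/[CH:1]=[N:2]/CC#N)=[N+:7]=[N-:5]>>CC[c:9]1[cH:1][n:2](CC#N)[n:5][n:7]1`: N2-N5 forms, and this is the one new bond; no bond breaks outright. N2-C1 and C9-N7 drop to single bonds, and C1-C9 gains double-bond character. The reactant `CC[C:9](/[CH:1]=[N:2]/CC#N)=[N+:7]=[N-:5]` carries a formal plus on N7 and a formal minus on N5, and the product has no formal charges. The ethyl group stays on C9, and the cyanomethyl group stays on N2. The product `CCc1cn(CC#N)nn1` has a five-membered ring.

The step drawn here, read from left to right, is a ring closure of an alpha-diazoimine to a 1,2,3-triazole.

How high is the climb to the saddle point? In which kind of energy is that height quoted, and from which zero is it counted? What happens to the number when the kind of energy changes?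

My default for these notes: energies are given in electronic energy at ωB97M-V/def2-TZVP//B3LYP-D3(BJ)/def2-SVP in the gas phase and a barrier is counted from the reactant at its lowest located minimum, unless something else is named. On that footing the saddle point sits at a 9.9 kcal/mol barrier above the reactant at its lowest located minimum, in electronic energy at ωB97M-V/def2-TZVP//B3LYP-D3(BJ)/def2-SVP in the gas phase.

Now walk through the kinds of energy, one term at a time, starting from that bare electronic value. Zero-point energy is the vibrational energy that a molecule keeps even in its lowest vibrational state. With this term included, the saddle point stands at a 9.5 kcal/mol barrier above the reactant at its lowest located minimum, in electronic energy with zero-point energy at ωB97M-V/def2-TZVP//B3LYP-D3(BJ)/def2-SVP in the gas phase. Next in line is enthalpy, with a 9.0 kcal/mol barrier above the reactant at its lowest located minimum, in enthalpy at ωB97M-V/def2-TZVP//B3LYP-D3(BJ)/def2-SVP in the gas phase. Free energy in its plain harmonic form comes next, and the calculation puts it at a 9.7 kcal/mol barrier above the reactant at its lowest located minimum, in free energy (harmonic, 1 atm) at ωB97M-V/def2-TZVP//B3LYP-D3(BJ)/def2-SVP in the gas phase. Treating the low modes separately gives a 9.8 kcal/mol barrier above the reactant at its lowest located minimum, in free energy (low modes after Grimme, 1 atm) at ωB97M-V/def2-TZVP//B3LYP-D3(BJ)/def2-SVP in the gas phase.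

Now the standard state changes. For the harmonic form that makes a 9.7 kcal/mol barrier above the reactant at its lowest located minimum, in free energy (harmonic, 1 M) at ωB97M-V/def2-TZVP//B3LYP-D3(BJ)/def2-SVP in the gas phase. For the low-mode form it makes a 9.8 kcal/mol barrier above the reactant at its lowest located minimum, in free energy (low modes after Grimme, 1 M) at ωB97M-V/def2-TZVP//B3LYP-D3(BJ)/def2-SVP in the gas phase.

Final question: where does the count begin? Everything so far starts at the reactant's lowest minimum. The path itself also ends on a minimum at its reactant side, and that is a starting point of its own. From there the saddle point stands at a 10.5 kcal/mol barrier above the minimum at the reactant end of the path, in electronic energy at ωB97M-V/def2-TZVP//B3LYP-D3(BJ)/def2-SVP in the gas phase.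

Where does the step lead? The step has a reaction energy of -23.1 kcal/mol between the minima at the two ends of the path, in electronic energy at ωB97M-V/def2-TZVP//B3LYP-D3(BJ)/def2-SVP in the gas phase. It also has a reaction energy of -19.2 kcal/mol between the minima at the two ends of the path, in electronic energy at B3LYP-D3(BJ)/def2-SVP in the gas phase.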